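`C=C[C:4]#[N+:6][O-:5].O=C1C=C(Br)C(=O)[CH:2]=[CH:7]1`

Two bonds have to be made: C4-C7 forms between the nitrile oxide carbon and one alkene carbon of the quinone, and O5-C2 forms between the nitrile oxide oxygen and the other alkene carbon. In the same step C4-N6 drops from a triple to a double bond and C7-C2 drops to a single bond. The whole change is written as `C=C[C:4]#[N+:6][O-:5].O=C1C=C(Br)C(=O)[CH:2]=[CH:7]1>>C=C[C:4]1=[N:6][O:5][C@@H:2]2C(=O)C(Br)=CC(=O)[C@H:7]12`.

The first partner, `C=C[C:4]#[N+:6][O-:5]`, is a nitrile oxide. As drawn, C4 is triply bonded to N6, which carries a formal positive charge, and O5 is singly bonded to N6 and carries a formal negative charge. The only substituent on C4 is a vinyl group.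

The second partner, `O=C1C=C(Br)C(=O)[CH:2]=[CH:7]1`, is a bromobenzoquinone: a six-membered ring with two carbonyl groups, separated on each side by two ring carbons. One of these pairs of carbons is C2 and C7, joined by a double bond, and each bears one hydrogen. The other pair is a second ring alkene, which carries the bromine. C2 and C7 each have a carbonyl carbon as their ring neighbour. The carbonyl group next to C2 is also the one attached to the bromine-bearing carbon, while the carbonyl group next to C7 is attached to the ring carbon that bears hydrogen.

The product is `C=C[C:4]1=[N:6][O:5][C@@H:2]2C(=O)C(Br)=CC(=O)[C@H:7]12`, a bicyclic compound in which a new five-membered ring of C4, N6, O5, C2 and C7 is fused to the six-membered ring along C2 and C7. Neither formal charge remains. The vinyl group stays on C4, now the ring carbon doubly bonded to N6. C2 and C7 keep their hydrogens and are the two fusion carbons, each drawn with a defined configuration. Both carbonyl groups stay in the six-membered ring, and the bromine stays on its alkene carbon, which is untouched by the reaction.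

A card of this reaction's class is counted over 54 reactions that we have computed ourselves, each with a path that joins its two ends; each is, as drawn, a 1,3-dipolar cycloaddition of a nitrile oxide to an alkene; all of them pair a nitrile oxide with a doubly activated cyclic alkene; this reaction, of which the same holds, is not among them. The level is ωB97M-V/def2-TZVP//B3LYP-D3(BJ)/def2-SVP in the gas phase, the energies are electronic, and a barrier counts from the separated molecules. On the card the middle eight tenths of the barriers run from 5.1 kcal/mol to 12.6 kcal/mol, around a median of 7.4 kcal/mol: that median is the estimate for this reaction. With each member left out in turn, the median of the others misses its barrier by 2.3 kcal/mol on the mean and comes within two kcal/mol for 56% of them. For this reaction the calculation gives a barrier of 8.8 kcal/mol. Against the card's middle eight tenths this barrier lies inside the span. At 1.4 kcal/mol too low, the estimate's miss is smaller than the card's mean error of 2.3 kcal/mol. At the saddle point, for C4-C7 the card's middle eight tenths run from 2.11 Å to 2.24 Å; the median of all, 2.16 Å, is the estimate; the calculated length, 2.14 Å, lies 0.02 Å from it; for O5-C2 the card's middle eight tenths run from 2.20 Å to 2.38 Å; the median of all, 2.29 Å, is the estimate; the calculated length, 2.25 Å, lies 0.04 Å from it. Of the two forming bonds, estimate and calculation have the same one as the longer: O5-C2. As judged by how far its bonds have changed, the saddle point is early.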